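Let us put the step on the board: `c1(-c2ncccc2COc2c[n:2]cc(OC)c2C=O)n(ncc1)C(C)C.C[CH2:9][Br:3]>>c1[n+:2](cc(OCc2c(nccc2)-c2ccnn2C(C)C)c(C=O)c1OC)[CH2:9]C.[Br-:3]`. N2 is a ring nitrogen flanked by two carbons that each bear a hydrogen. Round that ring stand a methoxy group, a formyl group and an ether oxygen, which links through a methylene to a second pyridine ring carrying a pyrazole with an isopropyl group. On the other partner, C9 is a methylene carbon bearing Br3 and a methyl group.

The step is an SN2 attack on an alkyl halide by a pyridine-type ring nitrogen. N2-C9 forms and C9-Br3 breaks in the same step. N2 carries no formal charge on the left of the arrow and a positive one on the right, and Br3 appears as bromide.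

So we have questions for the board. How long are these two bonds at the saddle point, and how far has each changed? What angle do N2, C9 and Br3 make there? Which partner gives electrons? How high does the barrier lie?

The bromoethane has C9-Br3 measuring 1.96 Å at the start of the path. Next comes 1.96 Å for N2-C9 and 2.54 Å for C9-Br3 at the saddle point, with N2-C9-Br3 at 163° in the transition state. The product ring has an N2-C9 separation of 1.48 Å in the path's last minimum.

To say how far each bond has changed, we fix our terms: GFN2-xTB yielded both the charges and the Wiberg bond orders. The two bonds show N2-C9 with a bond order of 0.36 at the saddle point and C9-Br3 with a bond order of 0.50.

Now, which partner gives electrons? The substrate has given up charge at the transition state, and the bromoethane has taken up charge at the saddle point.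

That leaves the energy. For the energy, the measure is gas-phase free energy (low modes treated after Grimme, at 298 K and 1 atm), from the two partners' complex, except where stated. Both energies and geometries stem from OrbMol v2 (a neural network potential). How high is the climb? The computation yields a barrier that comes to 32.8 kcal/mol. The path was followed from one initial conformer. The potential imitates ωB97M-V with def2-TZVPD.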